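The bonds to be made and broken stand in the labelled reaction: `COC(=O)[N-:7][N+:2](C)=[CH2:6].CS[C:3]#[CH:4]>>COC(=O)[N:7]1[N:2](C)[CH2:6][C:3](SC)=[CH:4]1`. The step drawn here, read from left to right, is a 1,3-dipolar cycloaddition of an azomethine imine to an alkyne. Two bonds form, C6-C3 and N7-C4, and none breaks outright: C6-N2 drops to a single bond, and C3-C4 changes from a triple to a double bond. In the azomethine imine, C6 is a methylene end doubly bonded to N2; N2 carries the formal positive charge and a methyl group, and its neighbour N7 carries the formal negative charge and a methoxycarbonyl group. The alkyne is terminal: C4 bears one hydrogen, and C3 bears a methylthio group through sulfur. Of the two alkyne carbons, the sulfur-bearing C3 takes the methylene end and the hydrogen-bearing C4 takes N7. The product is a five-membered ring of N7, N2, C6, C3 and C4, in which neither nitrogen bears a formal charge. Every structure stays as optimised in the gas phase; a solvent model changes the energy alone; every barrier here is an electronic energy at B3LYP-D3(BJ)/def2-SVP; the zero of every barrier is the separated molecules. The barrier of this step is 2.4 kcal/mol in the gas phase, 4.3 kcal/mol in a conductor-like polarizable continuum model of toluene: the change of medium shifts the barrier by +1.9 kcal/mol. In the class as counted, 187 steps, the median of the shifts is +1.7 kcal/mol, and +1.0 kcal/mol to +3.0 kcal/mol is the span of eight in ten; this step is one of the counted; it lies within that span. Turning to a further step of this class, the barrier in the gas phase plus 1.7 kcal/mol serves as the estimate of the one in the conductor-like model of toluene, plus or minus 1.3 kcal/mol, the farthest that the span runs from its median; the margin tells how well the one medium's barrier can stand in for the other's, nothing on the continuum model's accuracy; the margin of this class is larger than half of its median shift (1.3 kcal/mol against 1.7 kcal/mol): in eight of ten counted steps the barrier shifts the same way, by +1.0 kcal/mol at one end and +3.0 kcal/mol at the other. Taking this step as the case, 2.4 kcal/mol plus 1.7 kcal/mol is 4.1 kcal/mol; the calculation in the conductor-like model of toluene gives 4.3 kcal/mol, a distance of 0.2 kcal/mol, inside the margin; had nothing been added, 1.9 kcal/mol would lie between the two.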